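`[CoH:1]<-1(<-[C-:4]#[O+])(<-[C-]#[O+])(<-[P:5](c2ccccc2)(c2ccccc2)c2ccccc2)<-[CH2:3]=[CH:2]1CN(CC=C)c1c(OCC)c(=O)n(nc1)C`

The organic partner is a tertiary amine whose nitrogen carries a free allyl group, a pyridazinone ring bearing an ethoxy group and a methyl group on a ring nitrogen, and a second allyl group, and this second allyl group sits side-on on cobalt through C2 and C3. In the step, the alkene unit C2-C3 meets H1 on the metal: `[CoH:1]<-1(<-[C-:4]#[O+])(<-[C-]#[O+])(<-[P:5](c2ccccc2)(c2ccccc2)c2ccccc2)<-[CH2:3]=[CH:2]1CN(CC=C)c1c(OCC)c(=O)n(nc1)C>>[Co:1](<-[C-:4]#[O+])(<-[C-]#[O+])(<-[P:5](c1ccccc1)(c1ccccc1)c1ccccc1)[CH2:3][CH2:2]CN(c1cnn(C)c(=O)c1OCC)CC=C`. The change drawn is an insertion of an alkene into a cobalt-hydrogen bond that gives the linear alkyl. In the starting complex Co1 bears triphenylphosphine and two carbon monoxide ligands, and H1 sits on the same metal as a hydride. The neural network potential OrbMol v2 provided both geometries and energies; OrbMol v2 was fitted to ωB97M-V/def2-TZVPD, and a small network trained at that level on like steps corrected both geometries and energies. The alkene starts lined up with the bond from Co1 to H1. At the start P5 stands opposite H1 on Co1, and at the end it still stands opposite H1. C2-H1 forms while Co1-H1 and Co1-C2 turn into an agostic contact. The drawing leaves it out, but at the end H1 and C2 are still held by Co1, an agostic contact.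

The forecaster had the structures, the type of step, the method and a remark on the start, but no number. The forecaster reasoned that the strongly donating phosphine weakened and polarised Co1-H1, while it judged that the carbon monoxide ligands removed electron density and kept the metal electrophilic enough to accept the developing agostic contact. It expected little reorganisation before transfer began, the alkene being already lined up with the hydride. It pictured a compact shift with a low barrier, reasoning that cobalt hydrides of this type insert easily. It noted that hydrogen was moving to the substituted carbon while the metal slid onto the unhindered one, and it judged that the crowded chain on C2 had to bend away and raised the barrier slightly. It reasoned that the remote amine and ring mattered little, adding at most small dispersion contacts in both the start and the saddle point. It weighed the lost side-on hold against the gain of a strong alkyl bond and an agostic contact, and it expected only a small barrier. It also expected an early to middling saddle point, with Co1-H1 stretched only modestly and C2-H1 still long, short of full bonding but within contact range.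

Turn now to the calculation, taking the energies first and the lengths afterwards. The measure is gas-phase electronic energy, from the first minimum. The step climbs to a saddle point 2.9 kcal/mol above the start. One initial conformer stands behind the barrier. For the barrier the forecast came to 6.0 kcal/mol, 3.1 kcal/mol too high. The end minus the start is 0.0 kcal/mol, too little to call one the lower. A caution belongs here: one barrier of the step, forward or back, is near the error of the method. Zero-point energy is missing from the electronic energies, and a hydrogen moves in this step.

The forming bond comes first among the lengths. C2-H1 is 1.61 Å at the top and 1.23 Å at the finish. The verdict on it reads as follows: for C2-H1 in the transition structure the guess was 1.68 Å, 0.07 Å too long. The hydride comes next. Co1-H1 is 1.47 Å at the outset, 1.49 Å at the top and 1.63 Å at the finish. Here the verdict is this: for Co1-H1 in the transition structure the guess came to 1.53 Å, 0.04 Å too long. The carbon that receives the hydrogen deserves its own line. At the top Co1-C2 comes to 2.13 Å; it is 2.21 Å at the outset and 2.15 Å at the finish. The alkene unit turns into a single link of the alkyl chain. At the outset C2-C3 is 1.36 Å, at the top 1.40 Å, at the finish 1.47 Å. The other carbon takes up the alkyl bond to the metal. Co1-C3 moves from 2.08 Å at the top to 1.97 Å at the finish. The ligands complete the picture. Co1-C4 comes to 1.79 Å at the top, against 1.76 Å at the outset and 1.82 Å at the finish, and at the outset Co1-P5 is 2.20 Å, at the top 2.17 Å, at the finish 2.14 Å.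

Limits end the answer. The complex was taken as a singlet throughout. Forms with the ligands rearranged were not computed. No other reactive group of the molecule was tried. The drawing fixed which carbon ends on cobalt, and the calculation did not choose it.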